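`O=[C:1]=[CH:4]/[CH:8]=[CH:5]\[CH:7]=[CH:6]\OC(F)(F)F`

Bonds to make and break, for my own reference: C1-C6 is the one bond to make, and five others change order, in `O=[C:1]=[CH:4]/[CH:8]=[CH:5]\[CH:7]=[CH:6]\OC(F)(F)F>>O=[C:1]1[CH:4]=[CH:8][CH:5]=[CH:7][C@H:6]1OC(F)(F)F`. The step drawn here, read from left to right, is a six-electron ring closure of a dienylketene to a cyclohexa-2,4-dienone.

Start with the reactant. It is an open chain of six carbons, read from the ketene end as C1, C4, C8, C5, C7, C6. C1 bears no hydrogen and is double-bonded both to the ketene oxygen and to C4. C4, C8, C5 and C7 each bear one hydrogen. C8-C5 and C7-C6 are the other two carbon-carbon double bonds of the chain, and the single bonds C4-C8 and C5-C7 separate the three double bonds from one another. C6, at the other end of the chain, bears one hydrogen and an ether oxygen, and that oxygen carries the trifluoromethyl group. Across C8-C5 the drawing puts C4 and C7 on the same side. Across C7-C6 it puts C5 and the ether oxygen on opposite sides.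

Now the changes. C1 and C6 are the two ends of the chain, and C1-C6 is the new bond, which closes a ring of six carbons. Three double bonds give way: C1-C4 drops to a single bond, C8-C5 drops to a single bond, C7-C6 drops to a single bond. Two single bonds take their place: C4-C8 rises to a double bond, C5-C7 rises to a double bond. The ketene oxygen stays double-bonded to C1, the ether oxygen stays on C6, and every hydrogen stays on its carbon.

What is new in the product is the ring itself: C1 is now a ring ketone carbon bonded to C4 and C6, and C6 is a saturated ring carbon with four different attachments, drawn as one configuration.

B3LYP-D3(BJ)/def2-SVP for energies, geometries and harmonic frequencies alike, an ideal gas at 298.15 K and 1 atm; in this class one molecule passes through the saddle point, and barriers count from the minimum at the reactant end of the path. Added here are the changes in zero-point energy and thermal enthalpy and the entropy term, which is minus the temperature times the change in entropy. A correction of +1.9 kcal/mol leads from 7.3 kcal/mol in electronic energy to 9.2 kcal/mol in free energy. One molecule keeps its translation and nearly all its rotation: the entropy term alone comes to +2.8 kcal/mol. Over 53 counted reactions of the class: a median of +1.0 kcal/mol, +0.6 kcal/mol to +1.2 kcal/mol for four in five; here it lies over that range. What to try on a further reaction of the class: add 1.0 kcal/mol, allow a margin of 0.4 kcal/mol; at least four cases in five stayed inside that. Here: 7.3 kcal/mol plus 1.0 kcal/mol makes 8.3 kcal/mol, against 9.2 kcal/mol computed: 0.9 kcal/mol apart, outside the margin.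

How often such an estimate holds was counted on some computed cases of the class; for further cases it may hold less often.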